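A: The forecaster thought at once of the link between two adjacent carbonyl carbons in `CCOC(=O)[C:7]1=[C:4](F)[C:5](=[O:8])[C:1](=[O:9])[O:6]1>>CCOC(=O)[C:7]([C:4](F)=[C:5]=[O:8])=[O:6].[C-:1]#[O+:9]`. It reasoned that C1-C5 should be intrinsically weak.

B: What does the drawing show around that bond?

A: The ring has five atoms: C1, C5, C4, C7 and O6. C1 carries O9, C5 carries O8, C4 carries the fluorine, and C7 carries the ester group. As drawn, from left to right, this step is a loss of carbon monoxide from a furan-2,3-dione to an alpha-oxoketene.

B: Which bonds change?

A: O6-C1 and C1-C5 break, and C1 leaves with O9 as carbon monoxide. O6-C7 and C5-C4 rise to double bonds, C1-O9 rises to a triple bond, and C4-C7 drops to a single bond.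

B: Did the forecaster treat the two breaking bonds alike?

A: The forecaster expected O6-C1 to keep partial double-bond character deep into the path. It expected C1-C5 to be the more stretched of the two at the transition state.

B: What shape of transition state would that give?

A: One bond would be advanced and the other would lag, and the new pi bonds would be only partly formed. The forecaster concluded that the transition state should lie roughly midway along the path.

B: And the height of the barrier?

A: The forecaster reasoned that the cost of breaking two sigma bonds in one step should set it. It expected the fluorine and the ester group to lower the barrier somewhat.

B: Then to the calculation. What happens to O6-C1?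

A: The optimised path has O6-C1 at 1.38 Å at the reactant end of the path and O6-C1 at 2.19 Å at the transition state. The forecast of 1.70 Å for O6-C1 proved 0.49 Å too short.

B: And C1-C5?

A: Here the path has C1-C5 at 1.56 Å at the reactant end of the path and C1-C5 at 2.10 Å at the transition state. The forecast of 2.05 Å for C1-C5 proved 0.05 Å too short, which counts as a hit. But the guess that C1-C5 would be the more stretched of the two does not hold: O6-C1 has stretched further.

B: What do the bond orders say?

A: By bond order is meant the Wiberg bond order in the IAO basis, by charge the IAO charge, at B3LYP-D3(BJ)/def2-SVP. The two breaking bonds show a bond order of 0.18 for O6-C1 at the transition state and a bond order of 0.34 for C1-C5. The neighbouring bonds show a bond order of 1.64 for O6-C7, a bond order of 1.40 for C5-C4 and a bond order of 1.17 for C4-C7. The two carbonyl ends show a bond order of 2.44 for C1-O9 and a bond order of 1.97 for C5-O8.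

B: What happens to the charge on C1, the carbon that leaves?

A: The calculation places a charge of 0.47 e on C1 at the reactant end of the path and a charge of 0.28 e on C1 at the transition state.

B: What share of their change have the breaking bonds made?

A: O6-C1 stands at 83% of its change in bond order, and C1-C5 stands at 62% of its change in bond order. The two breaking bonds have made 72% of their change in bond order on average. The blind forecast that the transition state would be central does not hold: this is a late transition state.

B: Now the energies. How does the whole step stand?

A: Unless something else is named, barriers are counted from the reactant at its lowest located minimum and given in enthalpy, in the gas phase, at ωB97X-D/def2-SVP//B3LYP-D3(BJ)/def2-SVP. For the step as a whole, the computed figure is a 27.9 kcal/mol reaction energy at ωB97X-D/def2-SVP//B3LYP-D3(BJ)/def2-SVP in the gas phase, in enthalpy, between the separate, relaxed molecules of the two sides.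

B: What does a change of medium do to the barrier?

A: At B3LYP-D3(BJ)/def2-SVP, in electronic energy, the SMD (solvation model based on density) continuum model of toluene in place of the gas phase raises the barrier, counted from the reactant at its lowest located minimum, by 2.2 kcal/mol. At B3LYP-D3(BJ)/def2-SVP, in electronic energy, the SMD (solvation model based on density) continuum model of acetonitrile in place of the gas phase raises the barrier, counted from the reactant at its lowest located minimum, by 4.0 kcal/mol.

B: And the barrier itself, level by level?

A: On the geometries optimised at B3LYP-D3(BJ)/def2-SVP, the saddle point's and those of the minima on both sides, the barrier in enthalpy above the reactant at its lowest located minimum in the gas phase comes to 30.0 kcal/mol at B3LYP-D3(BJ)/def2-SVP, 28.4 kcal/mol at B3LYP-D3(BJ)/6-31G(d), 30.3 kcal/mol at M06-2X/def2-TZVP, 33.8 kcal/mol at PBE0-D3(BJ)/def2-TZVP and 35.4 kcal/mol at ωB97X-D/def2-SVP. The blind forecast of 32.0 kcal/mol for the barrier in enthalpy above the reactant at its lowest located minimum at ωB97X-D/def2-SVP//B3LYP-D3(BJ)/def2-SVP in the gas phase proved 3.4 kcal/mol too low. For steps of this kind the more reliable ωB97M-V/def2-TZVP puts the reaction energy about 8 kcal/mol lower than ωB97X-D/def2-SVP does, which would make it about +20 kcal/mol in enthalpy for this step.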